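`FC(F)[C@@:7]12O[C@@H:2]([CH:3]=[CH:4]1)[C:1](C(F)(F)F)=[C:8]2C(F)(F)F>>FC(F)[c:7]1o[cH:2][c:1](C(F)(F)F)[c:8]1C(F)(F)F.[CH:4]#[CH:3]`

`FC(F)(F)[C:1]1=[C:8](C(F)(F)F)[C@:7]2(c3ccncc3)O[C@H:2]1[CH:3]=[CH:4]2>>FC(F)(F)[c:1]1[c:8](C(F)(F)F)[c:7](-c2ccncc2)o[cH:2]1.[CH:4]#[CH:3]`

As drawn, from left to right, either reaction is a retro-Diels-Alder loss of an alkyne from a 7-oxanorbornadiene to a furan.

The difluoromethyl member and the 4-pyridyl member differ at one position, the group on C7: a difluoromethyl group in the one, and in the other a 4-pyridyl group, bound through the ring carbon opposite the nitrogen. The rest of the two reactants is drawn alike. Each reactant is a bicycle with C7 and C2 as its bridgeheads, and three bridges span them: a single oxygen atom, the pair C8 and C1, and the pair C4 and C3. C8 and C1 are joined by a double bond, and each carries a trifluoromethyl group. C3 and C4 are also joined by a double bond, and each carries a hydrogen, as does C2.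

In both reactions two bonds break, C7-C4 and C2-C3, and no bond forms between atoms that were apart. The C3-C4 unit leaves as acetylene, and C3-C4 rises to a triple bond. In the ring that stays, C7-C8 rises to a double bond, C1-C2 rises to a double bond, and C8-C1 drops to a single bond. The bridging oxygen keeps its bonds to C7 and C2 and becomes the furan oxygen. The varied group sits directly on C7, an atom that loses a bond. It stays there in the furan product, on the ring carbon next to the oxygen and beside the trifluoromethyl group on C8.

Electronic energy and the gas phase apply to every barrier here; the geometries come from B3LYP-D3(BJ)/def2-SVP for both levels; a barrier means, for both members, the height above the reactant at its lowest located minimum; two barriers that lie 1.0 kcal/mol or less apart count as too close to call.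

At B3LYP-D3(BJ)/def2-SVP, the difluoromethyl member has a barrier of 37.0 kcal/mol and the 4-pyridyl member one of 34.0 kcal/mol, a gap of 3.0 kcal/mol with the 4-pyridyl member as the lower.

At B3LYP-D3(BJ)/def2-TZVP the calculation gives 35.8 kcal/mol for the difluoromethyl member and 32.8 kcal/mol for the 4-pyridyl member, a gap of 3.0 kcal/mol with the 4-pyridyl member as the lower.

Between B3LYP-D3(BJ)/def2-SVP and B3LYP-D3(BJ)/def2-TZVP the two barriers move by -1.2 kcal/mol (the difluoromethyl member) and -1.2 kcal/mol (the 4-pyridyl member): taken as the 4-pyridyl member's barrier less the difluoromethyl member's, the gap is -3.0 kcal/mol before the change and after, the same to the tenth.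

Among 202 counted pairs that 157 reactions of the class form, the sizes of the moves have these medians: 1.6 kcal/mol for a barrier, 0.2 kcal/mol for a gap; for eight of ten gaps the move is 0.4 kcal/mol or less; among the 95 pairs with a called gap at B3LYP-D3(BJ)/def2-SVP the order is the same at B3LYP-D3(BJ)/def2-TZVP for 87, the other way round for none and too close to call for 8; this pair is among those counted.

When a further pair of the class is taken up, the gap at B3LYP-D3(BJ)/def2-TZVP is usually found within 0.4 kcal/mol of the gap at B3LYP-D3(BJ)/def2-SVP; a barrier by itself moves by 1.6 kcal/mol in the median, at least twice as far as a gap (0.2 kcal/mol); what is counted is what the change of level does to a pair's gap, not the error of either level.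

This pair's gap moves by 0.0 kcal/mol, within the allowance of 0.4 kcal/mol; the order of the two holds, with the 4-pyridyl member the lower at B3LYP-D3(BJ)/def2-SVP as at B3LYP-D3(BJ)/def2-TZVP.

How often such an estimate holds was counted on some computed cases of the class; for further cases it may hold less often.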